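`C[C@@:8]1(C(F)F)[CH:1]=[CH:3][O:4]1>>C/[C:8](C(F)F)=[CH:1]/[CH:3]=[O:4]`

`C[C@:8]1([N+](=O)[O-])[CH:1]=[CH:3][O:4]1>>C/[C:8]([N+](=O)[O-])=[CH:1]/[CH:3]=[O:4]`

Read from left to right, both reactions drawn here are of one class: each is a four-electron ring opening of a 2H-oxete.

The single change between the two structures is the group on C8: the difluoromethyl member carries a difluoromethyl group there, the nitro member a nitro group. Each reactant is a four-membered ring of C8, C1, C3 and O4, with a double bond between C1 and C3. C8 is the saturated ring carbon, and besides the varied group it bears a methyl group. In both reactions one bond breaks, O4-C8, and none forms, so the ring opens. C1-C8 rises to a double bond, C3-C1 drops to a single bond, and O4-C3 rises to a double bond. The varied group stands directly on C8, an atom that loses its bond to O4. Each product is an open-chain unsaturated aldehyde with C3 as the aldehyde carbon, and C8 carries the methyl group and the varied group at the other end of the chain.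

Both members' barriers are counted from the reactant at its lowest located minimum; a gap is called only where it is larger than 1.0 kcal/mol; the numbers compared are electronic energies in the gas phase; both levels use one set of geometries, optimised at B3LYP-D3(BJ)/def2-SVP. At B3LYP/def2-SVP one finds a barrier of 25.1 kcal/mol for the difluoromethyl member and of 26.4 kcal/mol for the nitro member: the two lie 1.3 kcal/mol apart, and the difluoromethyl member has the lower barrier. The barriers at B3LYP-D3(BJ)/def2-SVP are 24.8 kcal/mol for the difluoromethyl member and 26.0 kcal/mol for the nitro member; the gap is 1.2 kcal/mol, and the lower barrier is the difluoromethyl member's. Going from B3LYP/def2-SVP to B3LYP-D3(BJ)/def2-SVP, the barrier of the difluoromethyl member moves by -0.3 kcal/mol, that of the nitro member by -0.4 kcal/mol: the gap (the nitro member's barrier less the difluoromethyl member's) goes from +1.3 kcal/mol to +1.2 kcal/mol and so moves by 0.1 kcal/mol. Across 368 counted pairs of 264 reactions in this class, 0.5 kcal/mol is the median size of a barrier's move and 0.2 kcal/mol that of a gap's; eight of ten gaps move by 0.4 kcal/mol or less; 294 of the pairs have a gap that is called at B3LYP/def2-SVP: at B3LYP-D3(BJ)/def2-SVP the order is kept in 290 of these, turned round in none and too close to call in 4; the count takes in this pair too. For a further pair of this class, carry the gap over from B3LYP/def2-SVP to B3LYP-D3(BJ)/def2-SVP unchanged and allow 0.4 kcal/mol, which covers eight cases of ten; a barrier by itself moves by 0.5 kcal/mol in the median, at least twice as far as a gap (0.2 kcal/mol); none of these numbers says how accurate either level is. The gap of this pair moves by 0.1 kcal/mol, which lies within the 0.4 kcal/mol that covers eight cases of ten; and the order stands: the lower barrier is the difluoromethyl member's at B3LYP/def2-SVP and at B3LYP-D3(BJ)/def2-SVP.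

How often such an estimate holds was counted on some computed cases of the class; for further cases it may hold less often.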